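`[N-:7]=[N+:2]=[O:6].CCC(=O)[C:3](C)=[CH2:4]>>CCC(=O)[C@@:3]1(C)[N:7]=[N:2][O:6][CH2:4]1`

`[N-:7]=[N+:2]=[O:6].C[C:3](CC#N)=[CH2:4]>>C[C@:3]1(CC#N)[N:7]=[N:2][O:6][CH2:4]1`

As drawn, from left to right, either reaction is a 1,3-dipolar cycloaddition of nitrous oxide to an alkene.

One thing differs between the two alkenes: the group on C3. In the propanoyl member the alkene is a ketone; the carbonyl carbon of the propanoyl group is bonded straight to C3, and an ethyl chain completes the group on its other side. In the cyanomethyl member the alkene is a nitrile; a methylene carbon is bonded to C3 and carries the cyano group. The rest of the drawing is shared. Both alkenes have a methyl group on C3 and a terminal methylene carbon, C4, doubly bonded to C3. The partner in both is nitrous oxide, a chain of three atoms, N7, N2 and O6, with N2 in the centre. Two bonds form in both reactions: O6-C4 at the methylene end and N7-C3 at the substituted end. No bond breaks as drawn; O6-N2 drops to a single bond, and so does C4-C3. The varied group sits right on C3, a reacting atom. Each product is a five-membered ring, running C3, N7, N2, O6, C4, with a double bond between N7 and N2, and with the methyl group and the varied group as substituents on C3.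

The geometries come from B3LYP-D3(BJ)/def2-SVP for both levels; for either member a barrier is the height above the separated molecules; all barriers here are electronic energies in the gas phase; a gap is called only where it is larger than 1.0 kcal/mol. At B3LYP-D3(BJ)/def2-SVP the barrier is 23.7 kcal/mol for the propanoyl member and 25.1 kcal/mol for the cyanomethyl member: the two lie 1.4 kcal/mol apart, and the propanoyl member has the lower barrier. At B3LYP-D3(BJ)/def2-TZVP one finds a barrier of 27.3 kcal/mol for the propanoyl member and of 28.4 kcal/mol for the cyanomethyl member, a gap of 1.1 kcal/mol with the propanoyl member as the lower. The change from B3LYP-D3(BJ)/def2-SVP to B3LYP-D3(BJ)/def2-TZVP moves the propanoyl member's barrier by +3.6 kcal/mol and the cyanomethyl member's by +3.3 kcal/mol; the gap between the two, counted as the cyanomethyl member's barrier less the propanoyl member's, changes from +1.4 kcal/mol to +1.1 kcal/mol, by 0.3 kcal/mol. For the 214 pairs counted in this class, which 201 reactions make up, the median size of a barrier's move is 3.3 kcal/mol, that of a gap's move 0.2 kcal/mol; 0.5 kcal/mol or less is the move of eight gaps in ten; 120 of the pairs have a gap that is called at B3LYP-D3(BJ)/def2-SVP: at B3LYP-D3(BJ)/def2-TZVP the order is kept in 111 of these, turned round in none and too close to call in 9; this pair is one of those counted. With a further pair of the class in view, carry the gap over from B3LYP-D3(BJ)/def2-SVP to B3LYP-D3(BJ)/def2-TZVP unchanged and allow 0.5 kcal/mol, which covers eight cases of ten; the barriers themselves move at least twice as far: 3.3 kcal/mol in the median against 0.2 kcal/mol; what is counted is what the change of level does to a pair's gap, not the error of either level. This pair's gap moves by 0.3 kcal/mol, within the allowance of 0.5 kcal/mol; the order of the two holds, with the propanoyl member the lower at B3LYP-D3(BJ)/def2-SVP as at B3LYP-D3(BJ)/def2-TZVP.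

How often such an estimate holds was counted on some computed cases of the class; for further cases it may hold less often.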